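`C[CH:3]=[O:7].N/[CH:4]=[CH:2]/O`

What can be read off the drawn structures? In both reactions the carbonyl partner is `C[CH:3]=[O:7]`, with a methyl group on C3 and O7 double-bonded to it. The alkene partner carries an amino group on C4 in both members. C2 bears a hydroxy group in `N/[CH:4]=[CH:2]/O` and an amino group in `N/[CH:2]=[CH:4]/N`.

Which bonds must change? C3-C4 forms and O7-C2 forms, so a ring of four atoms closes, as in `C[CH:3]=[O:7].N/[CH:4]=[CH:2]/O>>C[CH:3]1[O:7][CH:2](O)[CH:4]1N`. The double bond between C2 and C4 drops to a single bond, and C3-O7 drops to a single bond. The varied group sits directly on C2, an atom that takes on a new bond to O7.

What would one expect from the structures alone? The forecaster reasoned that the ring closure would be uneven and polar. It reasoned that C3-C4 would form ahead of O7-C2, so that positive character should build on C2. The group on C2 would then have to carry that charge. The forecaster argued that nitrogen should donate its lone pair to such a centre more readily than the more electronegative oxygen would. It thought that stabilisation of the diamino alkene as a reactant might take back some of the advantage, but that this should weigh less than the effect at the transition state. The amino member was therefore expected to have the lower barrier, by a moderate margin.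

How are the energies counted? Throughout, energies are given in electronic energy at B3LYP-D3/TZVP in the gas phase, unless something else is named, and a barrier is counted from the separate reactants, each as the data set optimised it on its own. The energies are the RGD1 data set's own, at B3LYP-D3/TZVP; the set assigned each saddle point to its reaction with a trained classifier and reports no path followed from any of them at a DFT level; bond orders and charges are ours, at B3LYP-D3(BJ)/def2-SVP on the data set's geometries.

What does the change on C2 do to the barrier? By the calculation, the barrier in electronic energy at B3LYP-D3/TZVP in the gas phase (above the separate reactants, each as the data set optimised it on its own) of the hydroxy member lies 15.9 kcal/mol above that of the amino member. On which member lies below: the blind forecast that the amino member would have the lower barrier holds: the barrier in electronic energy at B3LYP-D3/TZVP in the gas phase (above the separate reactants, each as the data set optimised it on its own) for the hydroxy member, 42.0 kcal/mol, is higher than that for the amino member, 26.1 kcal/mol. On the size of the gap: the blind forecast of 3.0 kcal/mol for the gap by which the amino member would lie below the other, both barriers taken in electronic energy at B3LYP-D3/TZVP in the gas phase (above the separate reactants, each as the data set optimised it on its own), came out 12.9 kcal/mol too small.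

How far have the two new bonds come at each saddle point? Here by bond order is meant the Wiberg bond order in the IAO basis, by charge the IAO charge, at B3LYP-D3(BJ)/def2-SVP on the data set's geometries. In the calculation C3-C4 is further along than O7-C2 at the transition state of the hydroxy member, and at the transition state of the amino member, O7-C2 is less advanced than C3-C4. Averaged over both bonds, the calculation finds that the mean share of their change in bond order that the two forming bonds have made at the transition state of the amino member, 50%, is larger than that at the transition state of the hydroxy member, 43%. By the same shares, the transition state is central in both members.

How evenly do the bonds change? The calculation finds that the synchronicity at the transition state of the hydroxy member, 0.61, is larger than that at the transition state of the amino member, 0.44.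

What charge sits on C2, the atom that bears the varied group? According to the calculation, the charge on C2 at the transition state of the hydroxy member, 0.29 e, is more positive than that at the transition state of the amino member, 0.17 e. Its new neighbour is O7, where the charge on O7 at the transition state of the amino member, -0.72 e, is more negative than that at the transition state of the hydroxy member, -0.66 e. On the carbonyl carbon, the calculation finds that the charge on C3 at the transition state of the amino member, 0.19 e, is more negative than that at the transition state of the hydroxy member, 0.23 e.

What do the two product sides give? For the oxetanes `CC1OC(O)C1N` and `CC1OC(N)C1N`, the calculation finds that the reaction energy in electronic energy at B3LYP-D3/TZVP in the gas phase (between the molecules of the two sides, each as the data set optimised it on its own) for the amino member, -12.3 kcal/mol, is lower than that for the hydroxy member, -9.2 kcal/mol.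

And the charge on C4, the remaining ring atom? In this pair the lower barrier in electronic energy at B3LYP-D3/TZVP in the gas phase goes with the less negative charge on C4 at the transition state.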